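How high is the barrier in this step? Before you get the answer, look at the drawing and read it slowly.

`[Pd+:3]<-1([C@H:1]([CH2:4]c2c3c(ccc2)c(c[nH]3)[C@@H]2C[C@H](N(C)C)CC2)C(OC)=O)<-[P:5](CCC[P:6]1(c1ccccc1)c1ccccc1)(c1ccccc1)c1ccccc1>>[PdH+:3]<-1<-2(<-[CH:1](C(OC)=O)=[CH:4]2c2c3[nH]cc([C@H]4CC[C@H](C4)N(C)C)c3ccc2)<-[P:5](c2ccccc2)(c2ccccc2)CCC[P:6]1(c1ccccc1)c1ccccc1`

What happens here is the loss of a beta hydrogen from a cationic palladium alkyl to the metal. An arrow in the drawing marks a ligand atom that lends electrons to the metal, and arrows from neighbouring carbons stand for one side-on hold. The coordinates and energies were obtained with OrbMol v2, which is a neural network potential. The system is a singly charged cation, treated without a counterion. Just this step of the cycle was calculated.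

What sits on the metal? The ligands on Pd3 at the start include bis(diphenylphosphino)propane. Now walk outward from Pd3 along the carbon chain. First you reach C1, which carries a methyl ester. Then you reach its neighbour C4, which carries H4 and an indole. The indole is joined to C4 through a carbon of its benzene ring, the one beside the ring fusion on the nitrogen side. Its pyrrole ring, with the hydrogen still on nitrogen, carries a cyclopentane ring, and that ring in turn bears a dimethylamino group.

Which atoms move? In the drawing Pd3-H4 forms while C4-H4 breaks; C4 joins Pd3 as part of the bound alkene.

Now for what the drawing leaves open. Does anything hold H4 before it leaves C4? At the start H4 and C4 are held by Pd3 in an agostic contact, which the drawing omits. How do the groups lie around the metal? At the start C1 stands across Pd3 from P5, at the end the former H4 from P6, and no rearranged form was examined. And how do the substituents lie on the new alkene? At the end the two groups on the bound alkene stand on opposite sides of the double bond.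

Now follow the shape through the three points, beginning with the hydrogen itself. C4-H4 goes from 1.15 Å at the start to 1.69 Å at the transition state. At the saddle point Pd3-H4 is 1.59 Å, at the end 1.56 Å, and the angle C4-H4-Pd3 is 87° in the transition state and 66° at the end. Turn next to the carbons. Pd3-C4 is 2.39 Å at the start and 2.25 Å at the transition state. Pd3-C1 runs from 2.05 Å at the start to 2.17 Å at the saddle point and to 2.31 Å at the end. C1-C4 is 1.41 Å at the saddle point, against 1.51 Å at the start and 1.37 Å at the end. What about the phosphorus atoms? Pd3-P5 moves from 2.33 Å at the start to 2.28 Å at the transition state and to 2.25 Å at the end, and Pd3-P6 passes from 2.25 Å through 2.34 Å in the transition structure to 2.38 Å.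

Where do the energies come from? OrbMol v2 aims to copy ωB97M-V/def2-TZVPD; a small network trained at that level on similar steps corrected its electronic energies. With that in hand, you can return to the opening question. The scale is gas-phase electronic energy, from the first minimum, except where stated. On the way across, you pass a saddle point 6.9 kcal/mol above the start in electronic energy, and the same passage carries a free energy barrier of 6.4 kcal/mol at 298 K and one atmosphere (low modes after Grimme). The barrier is that of one starting conformer. And where does the step finish? The step ends 3.5 kcal/mol above its start in electronic energy, and in free energy at 298 K, the end minus the start is 3.3 kcal/mol. Electronic energies include no zero-point energy, while a hydrogen moves in this step. The thermal terms were taken from the potential without the correction.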